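Notes to self on the ring closure of `C/[CH:2]=[C:4](C)\[C:8](O)=[CH:9]/O`. Reading the drawing: the reacting atoms are the four carbons C2, C4, C8 and C9, in that chain. C2 carries a methyl group and a hydrogen, C4 carries a methyl group, C8 carries a hydroxy group, and C9 carries a hydroxy group and a hydrogen. The two terminal carbons are not bonded in the reactant.

The bond changes are shared by both channels. C9-C2 forms, which closes a ring of four atoms. C8-C9 drops to a single bond, C4-C2 drops to a single bond, and C8-C4 rises to a double bond. The product is a cyclobutene with new stereocentres at C2 and C9. The two channels make and break the same bonds, but their products are written differently. Channel 2 gives `CC1=C(O)[C@H](O)[C@H]1C`, with both stereocentres defined. Channel 1 gives `CC1=C(O)C(O)C1C`, with no stereochemistry assigned, so the drawing does not tell whether the products differ. The reaction gives both enantiomers, and the hand drawn cannot explain a gap between the channels' numbers.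

What would one expect from the structures alone? The forecaster reasoned that a thermal four-electron closure should have both termini twisting in the same sense. It reasoned that this mode, with orbital phases matched at the new bond, would place the methyl group on C2 and the hydroxy group on C9 on the same side of the new ring, but that placing is mistaken: both groups point inward in the drawn diene, so this mode puts them on opposite sides. The forecaster assumed that channel 2 would be this matched closure. In line with its mistaken placing of the two groups, the forecaster also thought that the hydroxy group on C9 would like to turn outward and that the inward turn of the methyl group on C2 should cost little. The forecaster assumed that channel 1 would be the opposite twisting mode, with a phase mismatch at the new bond that the hydroxy group might soften. The forecaster expected that channel 2 would have the lower barrier, with a wide gap between the two.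

Now the saddle points, where the reacting atoms form the four-membered ring in both channels. A convention for anything about bond change: the bond orders are of Wiberg's kind, in the IAO basis, at B3LYP-D3(BJ)/def2-SVP on the data set's geometries. On where each saddle point sits: the transition state is central in both channels. On the new bond: the two channels are about the same in the C9-C2 distance and the share of its change in bond order that C9-C2 has made, all at the transition state.

Next the energies, with the convention up front: the level is B3LYP-D3/TZVP in the gas phase and the energies are given in electronic energy, unless something else is named; a barrier is counted from the reactant as the data set optimised it on its own. The energies are the RGD1 data set's own, at B3LYP-D3/TZVP; the set assigned each saddle point to its reaction with a trained classifier and reports no path followed from any of them at a DFT level; bond orders and charges are ours, at B3LYP-D3(BJ)/def2-SVP on the data set's geometries. For the two product sides, the reaction energy in electronic energy at B3LYP-D3/TZVP in the gas phase (between the molecules of the two sides, each as the data set optimised it on its own) on channel 1, 4.4 kcal/mol, and that on channel 2, 4.4 kcal/mol, are about the same.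

On the barriers, the blind forecast that channel 2 would have the lower barrier holds: the barrier in electronic energy at B3LYP-D3/TZVP in the gas phase (above the reactant as the data set optimised it on its own) on channel 2, 46.1 kcal/mol, is lower than that on channel 1, 48.5 kcal/mol. Set side by side, the barrier in electronic energy at B3LYP-D3/TZVP in the gas phase (above the reactant as the data set optimised it on its own) of channel 2 lies 2.4 kcal/mol below that of channel 1. The calculation's ranking: channel 2 has a lower saddle point than channel 1, of the channels that the data set holds from this reactant, which does not show that one product is favoured over another. On the size of the gap: the blind forecast of 8.0 kcal/mol for the gap by which channel 2 would lie below the other, both barriers taken in electronic energy at B3LYP-D3/TZVP in the gas phase (above the reactant as the data set optimised it on its own), came out 5.6 kcal/mol too large.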